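`c1n[cH:8][n:5][n:1][cH:4]1.COc1ccccc1C[C:6]#[CH:7]`

The bonds to be made are C4-C6 and C8-C7, and the bonds to be broken are C4-N1 and N5-C8, in the reaction `c1n[cH:8][n:5][n:1][cH:4]1.COc1ccccc1C[C:6]#[CH:7]>>COc1ccccc1C[c:6]1[cH:4]cn[cH:8][cH:7]1.[N:1]#[N:5]`. In the six-membered ring of the triazine, N1 and N5 are neighbours, C4 is bonded to N1 and C8 is bonded to N5. In the alkyne, C7 carries a hydrogen and C6 carries the methylene group that leads to the methoxy-substituted benzene ring. N1 and N5 leave as dinitrogen, and C6 and C7 end up in a new six-membered ring with one nitrogen atom. As drawn, from left to right, this step is a Diels-Alder reaction of a triazine or pyridazine with an alkyne in which dinitrogen leaves in the same kinetic step. From the saddle point the path followed at this level leads down to the aromatic ring and dinitrogen and passes the bicyclic adduct's geometry without stopping at a minimum.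

The saddle point and the minima on both sides were optimised at B3LYP-D3(BJ)/def2-SVP. Every other level named below is a single point on those structures. What does each change of level do to the barrier of this saddle point? What barrier stands at each level? And what reaction energy goes with each?

The changes come ahead of the barriers themselves. Unless something else is named, barriers are counted from the separated molecules and given in electronic energy, in the gas phase, at B3LYP-D3(BJ)/def2-SVP. Start with the dispersion term: at B3LYP-D3(BJ)/def2-SVP, in electronic energy, the D3(BJ) dispersion term lowers the barrier, counted from the separated molecules, by 11.7 kcal/mol. Next comes a change of basis set on the same functional: from B3LYP-D3(BJ)/def2-SVP to B3LYP-D3(BJ)/def2-TZVP//B3LYP-D3(BJ)/def2-SVP the barrier, counted from the separated molecules, rises by 4.2 kcal/mol; both barriers are in electronic energy in the gas phase. Then a different functional enters, on two basis sets. On the first of them, from B3LYP-D3(BJ)/def2-SVP to M06-2X/6-311+G(d,p)//B3LYP-D3(BJ)/def2-SVP the barrier, counted from the separated molecules, rises by 2.7 kcal/mol; both barriers are in electronic energy in the gas phase. On the second, from B3LYP-D3(BJ)/def2-SVP to M06-2X/def2-TZVP//B3LYP-D3(BJ)/def2-SVP the barrier, counted from the separated molecules, rises by 5.4 kcal/mol; both barriers are in electronic energy in the gas phase. One further functional remains: from B3LYP-D3(BJ)/def2-SVP to ωB97X-D/6-311+G(d,p)//B3LYP-D3(BJ)/def2-SVP the barrier, counted from the separated molecules, rises by 5.3 kcal/mol; both barriers are in electronic energy in the gas phase.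

What are the barriers themselves? They come in the same order, beginning with the level of the geometry. Level after level on the same structures (the saddle point and the minima on both sides, from B3LYP-D3(BJ)/def2-SVP), the barrier in electronic energy above the separated molecules in the gas phase reads 16.7 kcal/mol at B3LYP-D3(BJ)/def2-SVP, 28.4 kcal/mol at B3LYP/def2-SVP, 20.9 kcal/mol at B3LYP-D3(BJ)/def2-TZVP, 19.4 kcal/mol at M06-2X/6-311+G(d,p), 22.1 kcal/mol at M06-2X/def2-TZVP and 22.0 kcal/mol at ωB97X-D/6-311+G(d,p).

That leaves the reaction energy, again in the same order. For the level of the geometry, the calculation gives a -101.4 kcal/mol reaction energy between the separate, relaxed molecules of the two sides, in electronic energy at B3LYP-D3(BJ)/def2-SVP in the gas phase. With the dispersion term left out, the step has a -97.2 kcal/mol reaction energy between the separate, relaxed molecules of the two sides, in electronic energy at B3LYP/def2-SVP//B3LYP-D3(BJ)/def2-SVP in the gas phase. The next basis set brings a -100.1 kcal/mol reaction energy between the separate, relaxed molecules of the two sides, in electronic energy at B3LYP-D3(BJ)/def2-TZVP//B3LYP-D3(BJ)/def2-SVP in the gas phase. The second functional has a -102.0 kcal/mol reaction energy between the separate, relaxed molecules of the two sides, in electronic energy at M06-2X/6-311+G(d,p)//B3LYP-D3(BJ)/def2-SVP in the gas phase on its first basis set and a -101.2 kcal/mol reaction energy between the separate, relaxed molecules of the two sides, in electronic energy at M06-2X/def2-TZVP//B3LYP-D3(BJ)/def2-SVP in the gas phase on its second. The last functional has a -102.3 kcal/mol reaction energy between the separate, relaxed molecules of the two sides, in electronic energy at ωB97X-D/6-311+G(d,p)//B3LYP-D3(BJ)/def2-SVP in the gas phase.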